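Start with the drawing and read off what sits at the reacting atoms: `COC(=O)[c:5]1c(=O)o[cH:1][cH:3][cH:7]1.CO/[CH:2]=[CH:4]/C>>COC(=O)[C@:5]12C(=O)O[C@H:1]([CH:3]=[CH:7]1)[C@@H:2](OC)[C@@H:4]2C`. The step drawn here, read from left to right, is a Diels-Alder reaction of a 2-pyrone with an alkene. Which atoms of the pyrone react? C5 and C1, the two ends of its diene unit, whose double bonds are C5-C7 and C3-C1. What does C5 carry? A methyl ester group, and its ring neighbours are C7 and the ring carbonyl carbon. C1 carries one hydrogen and is bonded to the ring oxygen, which links it to that same carbonyl carbon. Between the two ends lie C7 and C3, each with one hydrogen. And the alkene? C2 bears a methoxy group and one hydrogen, C4 bears a methyl group and one hydrogen, and the two groups are drawn on opposite sides of the double bond C4-C2. Which bonds form? Two: C5-C4 joins the ester-bearing carbon to the methyl-bearing carbon, and C1-C2 joins the carbon beside the ring oxygen to the methoxy-bearing carbon. What becomes of the double bonds? C5-C7, C3-C1 and C4-C2 each drop to a single bond, and C7-C3 rises to a double bond. What is new in the product? A six-membered carbon ring, spanned by the lactone bridge between C5 and C1; C5 now bears four carbon neighbours, and C5, C1, C2 and C4 are each stereocentres as drawn. Both barriers are electronic energies in the gas phase, counted from the separated molecules, on geometries from B3LYP-D3(BJ)/def2-SVP. 21.5 kcal/mol at M06-2X/def2-TZVP, 21.4 kcal/mol at ωB97M-V/def2-TZVP: this step's barrier moves by -0.1 kcal/mol between the two. Over 180 steps of the class, computed alike, that change has a median of +0.1 kcal/mol; its middle eight tenths run from -0.3 kcal/mol to +0.4 kcal/mol: this step lies inside that span. A small median move, +0.1 kcal/mol: what counts on a next step of this class computed alike is the allowance, 0.4 kcal/mol around the barrier at M06-2X/def2-TZVP with the median added: it held in eight of ten or more of these steps. Left as it stands, this step's 21.5 kcal/mol at M06-2X/def2-TZVP lies 0.1 kcal/mol from its barrier at ωB97M-V/def2-TZVP; adding the median gives 21.6 kcal/mol and leaves 0.2 kcal/mol: within the allowance; here the barrier at M06-2X/def2-TZVP taken as it is lies nearer than the sum. The 180 steps counted include this step.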